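`C[C:5](C)(/[CH:7]=[CH:2]/c1ccc(F)cc1)[O:3][C:9]#[N:8]`

Question: for this step, what barrier and what reaction energy does each level of theory give on structures optimised at one level, and by how much does each barrier differ from the barrier at the level of the optimisation?

Six atoms, N8, C9, O3, C5, C7 and C2, form the ring of the saddle point of the step `C[C:5](C)(/[CH:7]=[CH:2]/c1ccc(F)cc1)[O:3][C:9]#[N:8]>>C[C:5](C)=[CH:7][C@@H:2](c1ccc(F)cc1)[N:8]=[C:9]=[O:3]`. As drawn, from left to right, this step is a [3,3]-sigmatropic rearrangement of an allylic cyanate or thiocyanate to an isocyanate or isothiocyanate. In the reactant, O3 stands between C5, which carries two methyl groups, and the cyano carbon C9, whose nitrogen is N8. C2, at the other end of the double bond to C7, carries the fluorophenyl ring. Reading across the arrow, N8-C2 forms and O3-C5 breaks. C9-O3 rises to a double bond and C5-C7 rises to a double bond, while N8-C9 drops to a double bond and C7-C2 drops to a single bond.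

The saddle point and the minima on both sides were optimised at B3LYP-D3(BJ)/def2-SVP, and every other level is a single point on those structures. How high is the barrier at each level? How far does each single point stand from the level of the optimisation?

For the energies that come next, here the level is B3LYP-D3(BJ)/def2-SVP in the gas phase, energies are told in electronic energy and a barrier is measured from the reactant at its lowest located minimum, save where something else is named. The level of the optimisation gives a barrier of 8.5 kcal/mol at B3LYP-D3(BJ)/def2-SVP in the gas phase, in electronic energy, above the reactant at its lowest located minimum. The single points begin with a barrier of 6.1 kcal/mol at B3LYP-D3(BJ)/def2-TZVP//B3LYP-D3(BJ)/def2-SVP in the gas phase, in electronic energy, above the reactant at its lowest located minimum. Next comes a barrier of 16.6 kcal/mol at M06-2X/def2-TZVP//B3LYP-D3(BJ)/def2-SVP in the gas phase, in electronic energy, above the reactant at its lowest located minimum. Another single point yields a barrier of 14.5 kcal/mol at ωB97M-V/def2-TZVP//B3LYP-D3(BJ)/def2-SVP in the gas phase, in electronic energy, above the reactant at its lowest located minimum. The series closes with a barrier of 12.9 kcal/mol at ωB97X-D/6-311+G(d,p)//B3LYP-D3(BJ)/def2-SVP in the gas phase, in electronic energy, above the reactant at its lowest located minimum.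

What separates the two ends of the step in energy? The reactant `CC(C)(/C=C/c1ccc(F)cc1)OC#N` and the product `CC(C)=C[C@H](N=C=O)c1ccc(F)cc1` are the two minima in question. Their optimisation level gives a -24.1 kcal/mol reaction energy at B3LYP-D3(BJ)/def2-SVP in the gas phase, in electronic energy, between the reactant and the product, each at its lowest located minimum. The single points begin with a -22.2 kcal/mol reaction energy at B3LYP-D3(BJ)/def2-TZVP//B3LYP-D3(BJ)/def2-SVP in the gas phase, in electronic energy, between the reactant and the product, each at its lowest located minimum. Next comes a -19.0 kcal/mol reaction energy at M06-2X/def2-TZVP//B3LYP-D3(BJ)/def2-SVP in the gas phase, in electronic energy, between the reactant and the product, each at its lowest located minimum. Another single point yields a -20.5 kcal/mol reaction energy at ωB97M-V/def2-TZVP//B3LYP-D3(BJ)/def2-SVP in the gas phase, in electronic energy, between the reactant and the product, each at its lowest located minimum. The series closes with a -23.8 kcal/mol reaction energy at ωB97X-D/6-311+G(d,p)//B3LYP-D3(BJ)/def2-SVP in the gas phase, in electronic energy, between the reactant and the product, each at its lowest located minimum.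

Each single-point barrier can now be set against the barrier at the level of the optimisation, taking the levels in the same order. With B3LYP-D3(BJ)/def2-SVP as the reference, B3LYP-D3(BJ)/def2-TZVP//B3LYP-D3(BJ)/def2-SVP gives a barrier, counted from the reactant at its lowest located minimum, that is 2.4 kcal/mol lower, in electronic energy in the gas phase. Turning to the next level, with B3LYP-D3(BJ)/def2-SVP as the reference, M06-2X/def2-TZVP//B3LYP-D3(BJ)/def2-SVP gives a barrier, counted from the reactant at its lowest located minimum, that is 8.1 kcal/mol higher, in electronic energy in the gas phase. For the level after it, with B3LYP-D3(BJ)/def2-SVP as the reference, ωB97M-V/def2-TZVP//B3LYP-D3(BJ)/def2-SVP gives a barrier, counted from the reactant at its lowest located minimum, that is 6.0 kcal/mol higher, in electronic energy in the gas phase. And for the remaining level, with B3LYP-D3(BJ)/def2-SVP as the reference, ωB97X-D/6-311+G(d,p)//B3LYP-D3(BJ)/def2-SVP gives a barrier, counted from the reactant at its lowest located minimum, that is 4.4 kcal/mol higher, in electronic energy in the gas phase.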